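`CC[c:4]1o[cH:2][cH:5][cH:1]1.N#C/[CH:3]=[CH:8]/C#N>>CC[C@:4]12O[C@H:2]([CH:5]=[CH:1]1)[C@H:8](C#N)[C@H:3]2C#N`

`CC(=O)N[c:4]1o[cH:2][cH:5][cH:1]1.N#C/[CH:3]=[CH:8]/C#N>>CC(=O)N[C@:4]12O[C@H:2]([CH:5]=[CH:1]1)[C@H:8](C#N)[C@H:3]2C#N`

The two reactions drawn here belong to one class: read from left to right, each is a Diels-Alder reaction.

The single change between the two structures lies on C4 of the furan ring: the ethyl member carries an ethyl group there, attached through its methylene carbon, and the acetamido member carries an acetamido group, attached through its amide nitrogen. The rest of the drawing is common to both reactions. In each furan the ring oxygen links C4 and C2; C1 is bonded to C4, C5 is bonded to C2, and the bond C1-C5 closes the five-membered ring. C1, C2 and C5 each bear a hydrogen. The partner in both reactions is the same alkene, `N#C/[CH:3]=[CH:8]/C#N`, with a trans carbon-carbon double bond, C3-C8, and one cyano group on each of its carbons. Two bonds form: C4-C3 and C2-C8. C3-C8 drops to a single bond, as do C4-C1 and C5-C2, and C1-C5 rises to a double bond. The varied group sits directly on a bond-forming atom, C4 being one end of the new bond C4-C3. Each product is bicyclic: a six-membered carbon ring runs through C4, C1, C5, C2, C8 and C3, with its double bond at C1-C5, and the oxygen bridges C4 and C2. The cyano groups stand on C3 and C8, and the ethyl or acetamido group stands on the bridgehead C4.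

A gap is called only where it is larger than 1.0 kcal/mol; a barrier means, for both members, the height above the separated molecules; the kind of energy and the medium stay the same throughout: electronic energy, in the gas phase; the geometries come from B3LYP-D3(BJ)/def2-SVP for both levels.

At B3LYP-D3(BJ)/def2-SVP, the ethyl member has a barrier of 10.8 kcal/mol and the acetamido member one of 4.8 kcal/mol; between the two lies a gap of 6.0 kcal/mol, the acetamido member being the lower.

The ethyl member's barrier stands at 12.7 kcal/mol and the acetamido member's at 8.2 kcal/mol at ωB97M-V/def2-TZVP; the gap is 4.5 kcal/mol, and the lower barrier is the acetamido member's.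

Between B3LYP-D3(BJ)/def2-SVP and ωB97M-V/def2-TZVP the two barriers move by +1.9 kcal/mol (the ethyl member) and +3.4 kcal/mol (the acetamido member); the acetamido member's barrier less the ethyl member's makes a gap of -6.0 kcal/mol before the change and of -4.5 kcal/mol after, a move of 1.5 kcal/mol.

With 3,504 pairs of 3,747 reactions of this class counted, by size, the median move is 6.8 kcal/mol for a barrier and 0.4 kcal/mol for a gap, and eight gaps of ten move by 0.8 kcal/mol or less; among the 2,050 pairs with a called gap at B3LYP-D3(BJ)/def2-SVP the order is the same at ωB97M-V/def2-TZVP for 1,708, the other way round for 3 and too close to call for 339; this pair is among those counted.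

For a further pair of this class, the gap at ωB97M-V/def2-TZVP is usually found within 0.8 kcal/mol of the gap at B3LYP-D3(BJ)/def2-SVP; a barrier by itself moves by 6.8 kcal/mol in the median, at least twice as far as a gap (0.4 kcal/mol); these numbers are on the change of level alone, not on how true either level is.

The gap of this pair moves by 1.5 kcal/mol, which lies beyond the 0.8 kcal/mol that covers eight cases of ten; the pair's order holds: the acetamido member has the lower barrier at B3LYP-D3(BJ)/def2-SVP and at ωB97M-V/def2-TZVP.

How often such an estimate holds was counted on some computed cases of the class; for further cases it may hold less often.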